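The bonds to be made and broken, atom by atom, are read off this drawing: `C=C/[CH:3]=[N+:5](/C)[CH2-:2].NC(=O)[CH:9]=[CH2:6]>>C=C[C@H:3]1[N:5](C)[CH2:2][C@H:9](C(N)=O)[CH2:6]1`. The step drawn here, read from left to right, is a 1,3-dipolar cycloaddition of an azomethine ylide to an alkene.

Two bonds are new on the product side, each between a carbon of one reactant and a carbon of the other: C3-C6 and C2-C9. C3-N5 drops to a single bond, and C6-C9 drops to a single bond. The left-hand molecule is a short open chain with a formal plus charge on N5 and a formal minus charge on C2. N5 carries a methyl group and is bonded to both C3 and C2. C3 carries one hydrogen and a vinyl group, and C2 is a methylene carbon. The partner is acrylamide: C6 is its methylene end, and C9 carries one hydrogen and the carbamoyl group. The product is one neutral molecule, a pyrrolidine, whose five-membered ring runs N5, C2, C9, C6, C3 and back to N5. The formal charges on N5 and C2 are gone. C3 and C9 are the two stereocentres of the product, each drawn with a fixed configuration.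

The two levels differ in how the energy is computed, not in the structures: the geometries are those of B3LYP-D3(BJ)/def2-SVP; each reaction energy is taken between the separate, relaxed molecules of the two sides; all energies are electronic energies in the gas phase. This step's reaction energy reads -63.9 kcal/mol at M06-2X/def2-TZVP and -69.0 kcal/mol at ωB97M-V/def2-TZVP; the shift is -5.1 kcal/mol. In this class, with 449 steps counted, shifts run from -5.3 kcal/mol to -3.6 kcal/mol in eight cases of ten, with a median of -4.5 kcal/mol; this step is among those counted and lies inside that span. For a further step in this class, its reaction energy at M06-2X/def2-TZVP less 4.5 kcal/mol stands for the one at ωB97M-V/def2-TZVP; 0.9 kcal/mol is the margin (how far that span reaches from its median); it is the shift's spread that the margin measures: how near either level comes to the true value is another matter. This step by the rule: -63.9 kcal/mol less 4.5 kcal/mol comes to -68.4 kcal/mol; the value computed at ωB97M-V/def2-TZVP is -69.0 kcal/mol; the two values lie 0.6 kcal/mol apart, inside the margin.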